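The forecaster could see the drawing of this step, the bonds that change and what was to be asked, and it saw no computed number: `C1(Oc2cc(OC)c([C@@H]([N:4](CCCc3ccccc3)CCC[CH2:9][Br:8])C)cc2CC1)(C)C>>C1[N+:4](CCCc2ccccc2)([C@@H](C)c2c(OC)cc3OC(C)(CCc3c2)C)[CH2:9]CC1.[Br-:8]`. In kind, the step is a ring closure in which an amine drives out bromide from its own chain. In the reactant, N4 carries three carbon arms: a branched one to the ring system with the methoxy group, a propyl chain ending in a phenyl ring, and a butyl chain whose end carbon C9 holds Br8. N4-C9 forms and C9-Br8 breaks. The product is a five-membered ammonium ring beside a bromide ion.

The forecaster reasoned that pulling a neutral molecule apart into a cation and an anion should be costly. It expected help from bromide as a leaving group and from the primary carbon C9. The forecaster judged the nitrogen N4 to be electron-rich, but it expected the branched benzylic group there to hinder the approach. It reasoned that the four-carbon tether should freeze only a few rotors, and that a bend away from a straight backside approach should be tolerated. The forecaster expected C9-Br8 to be stretched substantially at the saddle point, with strong ionic character. It thought N4-C9 should be fairly short there, though clearly longer than a finished bond. The forecaster concluded with a figure for the barrier and one length for each bond.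

Now for the computed side. The origin of the coordinates and energies is a neural network potential named OrbMol v2. Numbers mean gas-phase free energy (1 atm, 298 K, Grimme's treatment of low modes), counted from the minimum at the start of the path, if nothing else is said.

For this ring closure the computation shows a 23.8 kcal/mol barrier. The blind forecast of 25.0 kcal/mol for the barrier turned out 1.2 kcal/mol too high. The step as a whole carries a 1.8 kcal/mol reaction energy from start to end of the path, where the products lie together as an ion pair. The path began from one starting conformer.

Next, the two bonds at the transition state. The bond orders are of Wiberg's kind, from GFN2-xTB. The transition state carries a bond order of 0.57 for C9-Br8 at the saddle point and a bond order of 0.30 for N4-C9.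

For the bond that breaks, the reactant has C9-Br8 at 1.95 Å at the reactant end, and the transition state has a C9-Br8 distance of 2.48 Å at the saddle. The forecast of 2.55 Å for C9-Br8 lay 0.07 Å too long.

On the nitrogen side, the product has N4-C9 measuring 1.52 Å at the product end, and the transition state has N4-C9 at 2.10 Å at the saddle. The forecast of 2.05 Å for N4-C9 turned out 0.05 Å too short. The potential aims to copy ωB97M-V in def2-TZVPD. The reaction energy is uphill only because nothing solvates the ions in the gas phase: in a polar solvent such a ring closure runs downhill, to the ammonium salt.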